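Read the groups off the drawing: `C[N:8]1[C:9](=O)[CH2:7][C@H:6]1C=O>>C[N:8]=[C:9]=O.O=C[CH:6]=[CH2:7]`. The left side is one molecule, `C[N:8]1[C:9](=O)[CH2:7][C@H:6]1C=O`, and its ring holds four atoms: N8, C9, C7 and C6. N8 carries a methyl group, so the ring nitrogen has no hydrogen on it. C9 is the ring carbonyl carbon, bonded to N8 and holding its oxygen by a double bond, so N8 and C9 together make up the amide of the ring. C7 is a plain methylene, with two hydrogens and no other group. C6 carries one hydrogen and a formyl group, and the drawing marks it as a stereocentre. The aldehyde therefore stands directly on one of the ring carbons, while the carbonyl of the amide is part of the ring itself.

The step drawn here, read from left to right, is a [2+2] cycloreversion of a beta-lactam to an alkene and an isocyanate.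

Now the bookkeeping, bond by bond. Two ring bonds break: C7-C9 and C6-N8. These are opposite edges of the ring, and they share no atom. The other two edges stay in place and change their order: C7-C6 rises to a double bond, and N8-C9 rises to a double bond. No bond forms between atoms that were apart in the reactant, so the ring simply comes apart into two pieces of two ring atoms each.

C6 and C7 leave as `O=C[CH:6]=[CH2:7]`, which is acrolein. The formyl group stays on C6, along with its one hydrogen, and C7 becomes the methylene end of the alkene. The new double bond therefore stands directly next to the aldehyde carbonyl, and the product has no stereocentre. N8 and C9 leave as `C[N:8]=[C:9]=O`, which is methyl isocyanate. The methyl group stays on N8, and C9 keeps its oxygen, so this carbon ends up with a double bond on each side. Every group named above stays on the atom that carried it in the reactant, and only the four ring bonds change.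

A bond's progress is the share made of its change in Wiberg bond order from end to end of the path; the energies, electronic, in the gas phase, at B3LYP-D3(BJ)/def2-SVP, count from the minimum at the reactant end of the path.

53.6 kcal/mol up to the saddle point, +8.4 kcal/mol from end to end of the path.

The saddle point has C7-C9 at 1.79 Å (bond order 0.54) and C6-N8 at 2.35 Å (bond order 0.18).

62%: so far, on the mean, the two breaking bonds have come at the saddle point; over 34 steps of the class, computed alike, the median is 66%, and the middle eight tenths run from 55% to 66%: this step lies inside that span.

Cut in two at their median reaction energy, +13.8 kcal/mol, these steps part so: the less uphill half has its saddle points at a median of 62%, the other half at 66%: in this class the two halves do not part clearly; this step is of the less uphill half.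

Three classes computed alike, in the order of their median reaction energies, each with that median and with the median of how far the bonds have come at its saddle points: a 1,3-dipolar cycloaddition of an azide to an alkyne, 145 steps: -66.6 kcal/mol, 22%; a transfer of two hydrogens from formic acid to a carbonyl group, drawn as one step, 66 steps: -17.7 kcal/mol, 42%; this step's class, 34 steps: +13.8 kcal/mol, 66%.

In 0 of every 100 steps of this step's class the bond that stands in C7-C9's place is further along at the saddle point than the one in C6-N8's, in 94 the other way round; in 6 the two are level or no call can be made; in this step C6-N8 is the further along.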